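Look first at what is on the drawing: `Br/[CH:7]=[CH:6]/[CH:9]=[CH2:5].c1coc(C[CH:4]=[O:1])c1>>Br[C@@H:7]1[CH:6]=[CH:9][CH2:5][O:1][C@H:4]1Cc1ccco1`. The diene `[CH2:5]=[CH:9]/[CH:6]=[CH:7]/Br` has its bromine on C7, and its other end, C5, is a bare methylene end. The aldehyde `[O:1]=[CH:4]Cc1ccco1` offers C4 and O1. C4 carries a hydrogen and a methylene carbon, and that methylene carries the 2-furyl group. In the second member the same diene meets `CN(C)C(=O)C[CH:4]=[O:1]`, where the methylene next to C4 carries a dimethylcarbamoyl group. Nothing else differs between the two. C7-C4 forms and C5-O1 forms, which closes a six-membered ring with one oxygen in it. C4-O1, C5-C9 and C6-C7 drop to single bonds, and C6-C9 rises to a double bond. The varied group sits on no reacting atom. It stands one carbon away from C4.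

The forecaster reasoned that the carbonyl would be the electron-poor partner here, and that anything pulling density off it should speed the addition. It reasoned that the dimethylcarbamoyl group would withdraw density through the methylene and leave C4 more electrophilic. The 2-furyl group should be nearly neutral through that same methylene. The forecaster expected a favourable contact between the amide oxygen and the polarised carbon-bromine bond; the furan ring should offer no match for it. The forecaster expected the dimethylcarbamoyl member to have the lower barrier, with a gap that the methylene spacer would damp.

For the energies, unless something else is named, barriers are counted from the separated molecules and given in electronic energy, in the gas phase, at ωB97M-V/def2-TZVP//B3LYP-D3(BJ)/def2-SVP. The blind forecast that the dimethylcarbamoyl member would have the lower barrier holds: the barrier in electronic energy above the separated molecules at ωB97M-V/def2-TZVP//B3LYP-D3(BJ)/def2-SVP in the gas phase for the 2-furyl member, 24.0 kcal/mol, is higher than that for the dimethylcarbamoyl member, 22.2 kcal/mol. On the size of the gap, the blind forecast of 1.5 kcal/mol for the gap by which the dimethylcarbamoyl member would lie below the other, both barriers taken in electronic energy above the separated molecules at ωB97M-V/def2-TZVP//B3LYP-D3(BJ)/def2-SVP in the gas phase, came out 0.3 kcal/mol too small, which counts as a hit. The barrier in electronic energy above the separated molecules at ωB97M-V/def2-TZVP//B3LYP-D3(BJ)/def2-SVP in the gas phase of the 2-furyl member lies 1.8 kcal/mol above that of the dimethylcarbamoyl member.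

Next come the two transition states. Both are exo, with the reacting atoms in a ring of six. By bond order is meant the Wiberg bond order in the IAO basis, by charge the IAO charge, at B3LYP-D3(BJ)/def2-SVP. The varied group stands next to C4. The bonds to ask about are C7-C4, then C5-O1. For these two bonds and the carbons that carry them, the two members are about the same in the mean share of their change in bond order that the two forming bonds have made, the charge on C7, the charge on C5, the charge on C4 and the synchronicity, all at the transition state. As for the place on the path, the transition state is central in both members.

O1 is the atom that bonds to C5, and it comes next: the charge on O1 at the transition state of the 2-furyl member, -0.42 e, is more positive than that at the transition state of the dimethylcarbamoyl member, -0.45 e. At the end of the step, with the ring closed, the reaction energy in electronic energy between the separate, relaxed molecules of the two sides at ωB97M-V/def2-TZVP//B3LYP-D3(BJ)/def2-SVP in the gas phase for the dimethylcarbamoyl member, -28.9 kcal/mol, is higher than that for the 2-furyl member, -30.7 kcal/mol. For a second reading of the two barriers, the barrier in electronic energy above the separated molecules at B3LYP-D3(BJ)/def2-SVP in the gas phase for the 2-furyl member, 18.1 kcal/mol, is higher than that for the dimethylcarbamoyl member, 15.6 kcal/mol.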